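Notes to self on what "the barrier" means for this cycloaddition. Start with the drawn structures. The three-atom partner `[CH:7]#[N+:4][O-:3]` has a hydrogen on C7, a formal plus on N4 and a formal minus on O3. The other partner `C[C:8]1=[CH:5]CCCC1=O` is a six-membered ring ketone. C8 bears a methyl group and is bonded directly to the carbonyl carbon. C5 bears a hydrogen and a ring methylene group. In the product `C[C@:8]12C(=O)CCC[C@H:5]1[O:3][N:4]=[CH:7]2` two bonds are new: C7-C8 forms and O3-C5 forms. C8-C5 drops to a single bond, and the triple bond C7-N4 is drawn as a double bond in the product. At the transition state the reacting atoms form a ring of five atoms.

There is one saddle point here, yet several numbers can be quoted for it. How high is the barrier, in which kind of energy, and counted from where? One definition up front, since the term comes back below: the free energy of activation is the difference in free energy between the transition state and the chosen starting point, and it is the quantity that enters the rate expression.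

The convention comes before any number: unless something else is named, an energy here is an electronic energy at ωB97M-V/def2-TZVP on geometries from B3LYP-D3(BJ)/def2-SVP in the gas phase, and a barrier is counted from the separated molecules. On that footing the computed result is a barrier of 13.4 kcal/mol in electronic energy above the separated molecules at ωB97M-V/def2-TZVP//B3LYP-D3(BJ)/def2-SVP in the gas phase.

Now the kind of energy, one rung at a time, with the zero kept at the separated molecules. With the vibrational ground level included, the step has a barrier of 14.7 kcal/mol in electronic energy with zero-point energy above the separated molecules at ωB97M-V/def2-TZVP//B3LYP-D3(BJ)/def2-SVP in the gas phase. The thermal rung after that is a barrier of 13.7 kcal/mol in enthalpy above the separated molecules at ωB97M-V/def2-TZVP//B3LYP-D3(BJ)/def2-SVP in the gas phase. In its plain harmonic form the calculation finds a barrier of 26.1 kcal/mol in free energy (harmonic, 1 atm) above the separated molecules at ωB97M-V/def2-TZVP//B3LYP-D3(BJ)/def2-SVP in the gas phase. What does the treatment of the soft vibrations do to it? With that correction the step shows a barrier of 26.3 kcal/mol in free energy (low modes after Grimme, 1 atm) above the separated molecules at ωB97M-V/def2-TZVP//B3LYP-D3(BJ)/def2-SVP in the gas phase. What does the standard state do? Keeping the corrected modes, the other standard state leaves a barrier of 24.4 kcal/mol in free energy (low modes after Grimme, 1 M) above the separated molecules at ωB97M-V/def2-TZVP//B3LYP-D3(BJ)/def2-SVP in the gas phase.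

Next, the starting point of the count. From where else can the same saddle point be counted? The second zero gives it a barrier of 18.9 kcal/mol in electronic energy above the complex of the two partners at ωB97M-V/def2-TZVP//B3LYP-D3(BJ)/def2-SVP in the gas phase. The free-energy version with corrected modes is a barrier of 20.8 kcal/mol in free energy (low modes after Grimme, 1 atm) above the complex of the two partners at ωB97M-V/def2-TZVP//B3LYP-D3(BJ)/def2-SVP in the gas phase. How far apart do the two zeros lie at the level of the geometries? There, counted from the complex of the two partners the barrier in electronic energy at B3LYP-D3(BJ)/def2-SVP in the gas phase is 7.2 kcal/mol higher than counted from the separated molecules. The depth of the complex is no sharp number here: in a double-zeta basis close partners borrow each other's basis functions, and that lowers both the complex and the transition state by a few kcal/mol against the separated molecules.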